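`C[C:4]1=[C:7](C)C1.C[C:1](N)([CH3:6])[CH3:3]`

C1 carries an amino group and three methyl groups, two of which are labelled: C3, and C6 with its hydrogen H6. The other molecule is a ring of three carbons. C4 and C7 are its two alkene carbons, and each bears a methyl group. The reaction as drawn is `C[C:4]1=[C:7](C)C1.C[C:1](N)([CH3:6])[CH3:3]>>C[C:1](N)=[CH2:6].C[C:4]1([CH3:3])C[CH:7]1C`.

Which group leaves C1? By the labels, the methyl carbon C3 passes to C4. Which hydrogen moves? H6 passes from C6 to C7. So H6-C7 and C3-C4 form, C6-H6 and C1-C3 break, C1-C6 rises to a double bond, and C4-C7 drops to a single bond. The reacting atoms form a ring of six atoms at the transition state.

The forecaster reasoned that a methyl group would be a poor partner for such a cycle. It argued that a carbon-carbon bond would be far less willing to be stretched and shared between two centres than a carbon-hydrogen bond. The forecaster judged that methyl migration would stay costly. The forecaster thought that hydrogen would move more easily than carbon. It expected H6-C7 to lead along the path, with C3-C4 forming only once the hydrogen was largely in place. It reasoned that this would give two discernible stages. The forecaster concluded that the transition state would sit central, since the methyl transfer would still carry the decisive cost.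

Before any energy is quoted, unless something else is named, an energy here is an electronic energy at B3LYP-D3(BJ)/def2-SVP in the gas phase, and a barrier is counted from the complex of the two partners. For the bonds, charges are IAO charges and bond orders are Wiberg bond orders in the IAO basis.

How do C1-C3 and C3-C4 stand around the methyl carbon C3? At 50% of the stretch of the path in which the bonds change the electronic energy at B3LYP-D3(BJ)/def2-SVP in the gas phase is 82.1 kcal/mol above the complex of the two partners, with H6-C7 at 1.84 Å (bond order 0.12), C3-C4 at 2.15 Å (0.42), C6-H6 at 1.14 Å (0.82), C1-C3 at 2.38 Å (0.37). Where does the transition state lie? The transition state comes at 52% of the stretch of the path in which the bonds change. The blind forecast that the transition state would be central does not hold: judged by how far the bond changes have come at the transition state, 34% on average (under 40% early, over 60% late), the transition state is early; the per cent of the stretch says where it lies on the way, which is another measure. What of the two bonds at C3 there? At the transition state, C1-C3 is further along than C3-C4. And the two bonds at H6? C6-H6 and H6-C7 are about equally far along at the transition state.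

How high is the climb? It comes out as a 93.1 kcal/mol barrier in electronic energy above the complex of the two partners at ωB97M-V/def2-TZVP//B3LYP-D3(BJ)/def2-SVP in the gas phase. Beside it stands an 82.2 kcal/mol barrier in electronic energy above the complex of the two partners at B3LYP-D3(BJ)/def2-SVP in the gas phase. The blind forecast of 65.0 kcal/mol for the barrier in electronic energy above the complex of the two partners at B3LYP-D3(BJ)/def2-SVP in the gas phase was 17.2 kcal/mol too low.

The shape of the path comes next: the blind forecast that the path would run in two stages does not hold: the path has a single stage. And C1-C3 against H6-C7, in what sequence? Along the path C1-C3 changes before H6-C7. What of H6-C7 and C3-C4? The blind forecast that H6-C7 would change before C3-C4 along the path has the bond orders leaning against it: they put C3-C4 ahead, though the lead is not wide enough on every measure for a firm call.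

What remains of C6-H6 and C1-C3, and how do H6-C7 and C3-C4 stand by now? At 99% of the stretch of the path in which the bonds change the electronic energy at B3LYP-D3(BJ)/def2-SVP in the gas phase is 22.0 kcal/mol above the complex of the two partners, with H6-C7 at 1.09 Å (bond order 0.86), C3-C4 at 1.72 Å (0.96), C6-H6 at 1.84 Å (0.07), C1-C3 at 2.64 Å (0.02). The point at 99% of that stretch is not the path's end: its energy stands 45.9 kcal/mol above the minimum at the product end of the path. The calculation gives a reaction energy of -23.9 kcal/mol in electronic energy between the minima at the two ends of the path at B3LYP-D3(BJ)/def2-SVP in the gas phase.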